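In `CC(C)(C(F)(F)F)[C:4]#[CH:9].C1CO[BH:1]O1>>CC(C)(C(F)(F)F)/[CH:4]=[CH:9]/[B:1]1OCCO1`, the bonds to be made are C9-B1 and C4-H1, and the bond to be broken is B1-H1. The step drawn here, read from left to right, is a hydroboration of an alkyne by a free monomeric borane, boron and hydrogen adding to one side over four centres. The left side holds two molecules. One is a terminal alkyne, `[CH:9]#[C:4]C(C)(C)C(F)(F)F`, with C4 and C9 joined by the triple bond. C9 is the end of the chain and carries one hydrogen of its own; C4 carries a carbon that bears two methyl groups and a trifluoromethyl group. The other is the borane `[BH:1]1OCCO1`, in which B1 is a member of a five-membered ring: two oxygen atoms are bonded to B1, and two carbon atoms link those oxygens. H1 is the one further atom on B1. The right side holds a single molecule, the alkene `CC(C)(/[CH:4]=[CH:9]/[B:1]1OCCO1)C(F)(F)F`. H1 passes from B1 to C4, and C9-C4, triple in the alkyne, is double in the product. C9 now bears B1 and its own hydrogen, and C4 bears the former H1 and the carbon with the two methyl groups and the trifluoromethyl group. Across the double bond, as drawn, B1 stands trans to that carbon and on one side with H1. Each reaction energy is taken between the separate, relaxed molecules of the two sides; all energies are electronic energies in the gas phase; one set of geometries, optimised at B3LYP-D3(BJ)/def2-SVP, serves both levels. From M06-2X/def2-TZVP to ωB97M-V/def2-TZVP this step's reaction energy goes from -48.9 kcal/mol to -50.9 kcal/mol: the reaction energy shifts by -2.0 kcal/mol. For this class (104 counted steps), the median shift is -1.9 kcal/mol and eight of ten fall between -2.3 kcal/mol and -1.4 kcal/mol; this step is among those counted and lies inside that span. For a further step in this class, the estimate of the reaction energy at ωB97M-V/def2-TZVP is the value at M06-2X/def2-TZVP less 1.9 kcal/mol, usually to within 0.5 kcal/mol, as far as that span reaches from the median; the margin tells how well the one level can stand in for the other in this class, not how accurate either is. For this step the rule yields -48.9 kcal/mol less 1.9 kcal/mol, that is -50.8 kcal/mol; the calculation at ωB97M-V/def2-TZVP has -50.9 kcal/mol; the two values lie 0.1 kcal/mol apart, inside the margin.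

How often such an estimate holds was counted on some computed cases of the class; for further cases it may hold less often.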